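`CC(C)[c:9]1[cH:2][cH:1][cH:13][c:8]([O:6][CH2:12][CH:11]=[CH2:3])[cH:7]1`

Three positions of the ring matter here. C8 carries O6, and O6 carries an allyl chain that runs through C12 and C11 to the terminal carbon C3. C7, the neighbouring ring carbon, bears a hydrogen. C9, on the far side of C7, bears an isopropyl group, so the carbon that receives the chain stands directly beside that substituent. The step as drawn is `CC(C)[c:9]1[cH:2][cH:1][cH:13][c:8]([O:6][CH2:12][CH:11]=[CH2:3])[cH:7]1>>CC(C)[C:9]1=[CH:2][CH:1]=[CH:13][C:8](=[O:6])[C@@H:7]1[CH2:3][CH:11]=[CH2:12]`.

The step drawn here, read from left to right, is a Claisen-type [3,3]-sigmatropic rearrangement of an allyl vinyl or allyl aryl ether, sulfide or amine. Reading the two sides, C7-C3 forms and O6-C12 breaks, while C8-O6 rises to a double bond, C12-C11 rises to a double bond and C11-C3 drops to a single bond. At the saddle point the six atoms O6, C8, C7, C3, C11 and C12 lie roughly as in the chair form of cyclohexane.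

The forecaster reasoned that the ring would give up its aromatic character, with C7 turning tetrahedral and C8 becoming a carbonyl carbon. That loss, it argued, should be roughly balanced by the new carbonyl double bond and by a carbon-carbon bond replacing a carbon-oxygen bond that it mistook for the weaker of the two; O6-C12 is weak, but C7-C3, allylic at both ends, is no stronger. The forecaster expected a slightly negative reaction energy. It reasoned that part of the loss would already be felt at the transition state. It thought the isopropyl group beside C7 would push the barrier a little higher still.

Unless something else is named, an energy here is an electronic energy at ωB97M-V/def2-TZVP on geometries from B3LYP-D3(BJ)/def2-SVP in the gas phase and a barrier is counted from the reactant at its lowest located minimum. The calculation finds a barrier of 39.7 kcal/mol at ωB97M-V/def2-TZVP//B3LYP-D3(BJ)/def2-SVP in the gas phase, in electronic energy, above the reactant at its lowest located minimum. On the height of the climb, the blind forecast of 34.0 kcal/mol for the barrier in electronic energy above the reactant at its lowest located minimum at ωB97M-V/def2-TZVP//B3LYP-D3(BJ)/def2-SVP in the gas phase proved 5.7 kcal/mol too low.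

Adding the vibrational ground level to that figure leads to a barrier of 38.4 kcal/mol at ωB97M-V/def2-TZVP//B3LYP-D3(BJ)/def2-SVP in the gas phase, in electronic energy with zero-point energy, above the reactant at its lowest located minimum. The next kind of energy brings a barrier of 38.0 kcal/mol at ωB97M-V/def2-TZVP//B3LYP-D3(BJ)/def2-SVP in the gas phase, in enthalpy, above the reactant at its lowest located minimum. Free energy then stands as a barrier of 40.0 kcal/mol at ωB97M-V/def2-TZVP//B3LYP-D3(BJ)/def2-SVP in the gas phase, in free energy (harmonic, 1 atm), above the reactant at its lowest located minimum. Treating the low modes separately yields a barrier of 39.3 kcal/mol at ωB97M-V/def2-TZVP//B3LYP-D3(BJ)/def2-SVP in the gas phase, in free energy (low modes after Grimme, 1 atm), above the reactant at its lowest located minimum.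

The standard state of a free energy names the reference pressure or concentration at which each species is taken to stand. Changing it gives a barrier of 40.0 kcal/mol at ωB97M-V/def2-TZVP//B3LYP-D3(BJ)/def2-SVP in the gas phase, in free energy (harmonic, 1 M), above the reactant at its lowest located minimum. With the low modes treated separately, the same change gives a barrier of 39.3 kcal/mol at ωB97M-V/def2-TZVP//B3LYP-D3(BJ)/def2-SVP in the gas phase, in free energy (low modes after Grimme, 1 M), above the reactant at its lowest located minimum.

The count can also start elsewhere. The minimum at the reactant end of the path, taken as the zero, gives a barrier of 39.0 kcal/mol at ωB97M-V/def2-TZVP//B3LYP-D3(BJ)/def2-SVP in the gas phase, in electronic energy, above the minimum at the reactant end of the path.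

Now the destination of the step. The geometry method finds a 10.8 kcal/mol reaction energy at B3LYP-D3(BJ)/def2-SVP in the gas phase, in electronic energy, between the minima at the two ends of the path. The path ends with a 9.3 kcal/mol reaction energy at ωB97M-V/def2-TZVP//B3LYP-D3(BJ)/def2-SVP in the gas phase, in electronic energy, between the minima at the two ends of the path. The step also has an 8.3 kcal/mol reaction energy at ωB97M-V/def2-TZVP//B3LYP-D3(BJ)/def2-SVP in the gas phase, in electronic energy, between the reactant and the product, each at its lowest located minimum. The blind forecast of -1.0 kcal/mol for the reaction energy in electronic energy between the reactant and the product, each at its lowest located minimum at ωB97M-V/def2-TZVP//B3LYP-D3(BJ)/def2-SVP in the gas phase proved 9.3 kcal/mol too low.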